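In `CC(C)/[CH:6]=[S+:1]/[O-:2].Fc1c(F)c(F)c([C:3]#[CH:7])c(F)c1F>>CC(C)[C@H:6]1[S:1][O:2][CH:7]=[C:3]1c1c(F)c(F)c(F)c(F)c1F`, which bonds have to be made and broken, and how high is the barrier of this step?

As drawn, from left to right, this step is a 1,3-dipolar cycloaddition of a sulfine (a thiocarbonyl oxide) to an alkyne.

Two bonds have to be made, C6-C3 and O2-C7, and the drawn structures show none that breaks outright. As drawn, C6-S1 drops to a single bond, and C3-C7 drops from a triple to a double bond.

Take the two molecules in turn. The sulfine is a chain of three atoms: C6, S1 and O2. C6 carries one hydrogen and an isopropyl group, and a double bond joins it to S1. S1 bears the formal positive charge. O2, joined to S1 by a single line, bears the formal negative charge. C6 and O2 are the two ends of this chain, and both of them take up a new bond.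

The alkyne is terminal. C7 carries one hydrogen, and C3 carries a pentafluorophenyl group, a benzene ring with fluorine on each of the five carbons that are free of the alkyne.

The pairing can be read from the labels. C6, the end with the isopropyl group, meets C3, the alkyne carbon with the pentafluorophenyl group. O2 meets C7, the alkyne carbon with the hydrogen.

The product is one neutral ring of five atoms, with S1 and O2 side by side in it and the formal charges gone. C6 is now a stereocentre, drawn in one configuration, and the double bond of the ring lies between C3 and C7.

Geometries from B3LYP-D3(BJ)/def2-SVP; on them electronic energies in the gas phase, barriers from the separated molecules.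

This step's barrier is 7.5 kcal/mol at B3LYP-D3(BJ)/def2-SVP and 17.3 kcal/mol at B3LYP-D3(BJ)/def2-TZVP: it moves by +9.8 kcal/mol.

Over 511 steps of the class, computed alike, that change has a median of +8.2 kcal/mol; its middle eight tenths run from +6.9 kcal/mol to +9.8 kcal/mol: this step lies at the upper edge of that span.

For a next step of this class computed alike: add the class's median to the barrier at B3LYP-D3(BJ)/def2-SVP and allow for 1.6 kcal/mol: so near the sum came to the barrier at B3LYP-D3(BJ)/def2-TZVP in eight of ten or more of these steps.

Tried on this step: 15.7 kcal/mol expected, 17.3 kcal/mol found at B3LYP-D3(BJ)/def2-TZVP: off by 1.6 kcal/mol, inside the allowance.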